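Let us start with what stands on the board: `O=[C:1]1[CH2:4][C:2](c2ncco2)=[C:3](C(F)(F)F)[CH2:9][O:7]1>>O=[C:1]=[O:7].FC(F)(F)[C:3]([C:2](c1ncco1)=[CH2:4])=[CH2:9]`. On the left we have a six-membered ring, closed through O7, and C1 carries the carbonyl oxygen. C2 bears the oxazole ring and C3 bears the trifluoromethyl group, and these two carbons share the ring double bond. The two methylene carbons stand next to them: C4 lies between C2 and C1, and C9 lies between C3 and O7.

Reading across the arrow, C4-C1 breaks and C9-O7 breaks. C4-C2 rises to a double bond, C3-C9 rises to a double bond, and C2-C3 drops to a single bond. O7-C1 rises to a double bond, so C1 and O7 leave as carbon dioxide. As drawn, from left to right, this step is a retro-hetero-Diels-Alder loss of carbon dioxide from a 3,6-dihydro-2-pyranone to a diene.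

How high is the saddle point of this step, and how far does that number differ from level to level? The saddle point and the minima on both sides were optimised at B3LYP-D3(BJ)/def2-SVP, and every other level we write up is a single point on those geometries. Barriers are counted from the reactant at its lowest located minimum; unless something else is named they are given in electronic energy, in the gas phase, at B3LYP-D3(BJ)/def2-SVP. For this ring the calculation has a barrier in electronic energy above the reactant at its lowest located minimum at B3LYP-D3(BJ)/def2-SVP in the gas phase that comes to 40.9 kcal/mol. Beside it we note a reaction energy of 4.6 kcal/mol in electronic energy between the separate, relaxed molecules of the two sides at B3LYP-D3(BJ)/def2-SVP in the gas phase.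

Now we keep the same geometries and turn to the first single point. The saddle point here comes with a barrier in electronic energy above the reactant at its lowest located minimum at B3LYP/def2-SVP//B3LYP-D3(BJ)/def2-SVP in the gas phase that comes to 41.8 kcal/mol. The two sides of the arrow carry a reaction energy of 0.4 kcal/mol in electronic energy between the separate, relaxed molecules of the two sides at B3LYP/def2-SVP//B3LYP-D3(BJ)/def2-SVP in the gas phase. What does the dispersion term do to this barrier? At B3LYP-D3(BJ)/def2-SVP, in electronic energy, the D3(BJ) dispersion term moves the barrier, counted from the reactant at its lowest located minimum, by 0.9 kcal/mol, which counts as about the same.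

Next on the board comes the second single point. We write down a barrier in electronic energy above the reactant at its lowest located minimum at PBE0-D3(BJ)/def2-SVP//B3LYP-D3(BJ)/def2-SVP in the gas phase that comes to 46.5 kcal/mol. Under it goes a reaction energy of 11.7 kcal/mol in electronic energy between the separate, relaxed molecules of the two sides at PBE0-D3(BJ)/def2-SVP//B3LYP-D3(BJ)/def2-SVP in the gas phase. Going from B3LYP-D3(BJ)/def2-SVP to PBE0-D3(BJ)/def2-SVP//B3LYP-D3(BJ)/def2-SVP, in electronic energy in the gas phase, raises the barrier, counted from the reactant at its lowest located minimum, by 5.5 kcal/mol.

That leaves the third single point. The calculation now has a barrier in electronic energy above the reactant at its lowest located minimum at M06-2X/6-311+G(d,p)//B3LYP-D3(BJ)/def2-SVP in the gas phase that comes to 47.4 kcal/mol. Under it we put a reaction energy of 2.0 kcal/mol in electronic energy between the separate, relaxed molecules of the two sides at M06-2X/6-311+G(d,p)//B3LYP-D3(BJ)/def2-SVP in the gas phase. Going from B3LYP-D3(BJ)/def2-SVP to M06-2X/6-311+G(d,p)//B3LYP-D3(BJ)/def2-SVP, in electronic energy in the gas phase, raises the barrier, counted from the reactant at its lowest located minimum, by 6.5 kcal/mol.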